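`N#Cc1cccc([C:6](/[CH:4]=[CH:7]\[CH:3]=[CH2:8])=[CH2:5])c1`

C8-C5 forms: this is the one new bond of the reaction, and it joins the two methylene ends of an open chain. No bond breaks outright. The rest of the change is a shift of double bonds along the same six carbons. C3-C7 rises to a double bond, and C4-C6 rises to a double bond. C8-C3 drops to a single bond, C7-C4 drops to a single bond, and C6-C5 drops to a single bond.

The starting material is `[CH2:8]=[CH:3]/[CH:7]=[CH:4]\[C:6](=[CH2:5])c1cccc(C#N)c1`. Its chain runs C5, C6, C4, C7, C3, C8, and the three double bonds as drawn are C6-C5, C7-C4 and C8-C3. The middle one of these is drawn cis, with C6 and C3 on the same side. C5 and C8 are the two methylene ends, and C4, C7 and C3 each carry one hydrogen. The chain has one substituent, an aryl group on C6, and C6 stands right next to C5, one of the two atoms that have to bond. That aryl group is a benzene ring joined to C6 by a single bond, with a cyano group meta to that link. C8, the other atom of the new bond, carries hydrogens alone.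

The product is `N#Cc1cccc([C:6]2=[CH:4][CH:7]=[CH:3][CH2:8][CH2:5]2)c1`, a cyclohexadiene with a ring of six carbons. The aryl group stays on C6, which is now a ring carbon bonded to C5 on one side and C4 on the other. The cyano group stays in its meta position on the benzene ring. The two methylene carbons, C5 and C8, now stand side by side in the new ring.

As drawn, this reaction is a 6 pi electrocyclic ring closure; a card of that class is counted over 39 such reactions that we have computed ourselves, each with a path that joins its two ends; all of them start from a 2-substituted hexatriene. At ωB97M-V/def2-TZVP//B3LYP-D3(BJ)/def2-SVP in the gas phase, all energies are electronic; a barrier counts from the minimum at the reactant end of the path. Eight of ten barriers of the card lie between 21.2 kcal/mol and 24.1 kcal/mol; the median is 22.8 kcal/mol. How far such an estimate carries, the members show: left out in turn and given the median of the others, they are missed by 1.0 kcal/mol on the mean; for 90% of them the estimate lies within two kcal/mol. The card's estimate for this reaction, made without it, comes to 22.9 kcal/mol. Its calculated barrier is 21.7 kcal/mol. Against the card's middle eight tenths this barrier lies inside the span. The estimate came out 1.2 kcal/mol too high, a miss about as large as the card's mean error of 1.0 kcal/mol. At the saddle point, for C8-C5 the card's middle eight tenths run from 2.27 Å to 2.29 Å, the card's estimate is 2.28 Å, the calculated length 2.27 Å. The saddle point is central, judged by how far the bond changes have come.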